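When the amine nitrogen reaches the carbon of this carbonyl oxide, does its hydrogen leave at once or hang on for a while? The step in front of me is `N#CC1(C#N)C[C:4](=[O+:6][O-:5])C1.N#CCC[NH2:9]>>N#CCC[NH:9][C:4]1([O:6][OH:5])CC(C#N)(C#N)C1`. The step drawn here, read from left to right, is an addition of an N-H bond across a carbonyl oxide. To name the players, partner A is `N#CC1(C#N)C[C:4](=[O+:6][O-:5])C1`, which bears C4, O5 and O6, and partner B is `N#CCC[NH2:9]`, which bears H9 and N9.

Partner A is a four-membered ring with two cyano groups on one ring carbon. Across the ring from that carbon sits C4, which carries O6, and O6 carries the end oxygen O5. As drawn, O6 bears the plus charge and O5 the minus charge. Partner B has two methylene groups linking a cyano group to N9, which holds H9. Reading the two sides of the drawing, C4-N9 and O5-H9 form and N9-H9 breaks, while C4-O6 drops to a single bond. H9 has to travel from N9 to O5. How far has each of these bonds got at the saddle point, and is H9 still on N9 there?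

The optimised structure has 2.15 Å for C4-N9 and 1.89 Å for O5-H9 and 1.04 Å for N9-H9 at the transition state. The bond that has to break shows an N9-H9 distance of 1.03 Å at the reactant end of the path. To put a figure on progress, note that the charges are IAO charges and the bond orders are of Wiberg's kind, in the IAO basis, at B3LYP-D3(BJ)/def2-SVP. C4-N9 has made 28% of its change in bond order at the transition state, while N9-H9 has made 8% of its change in bond order. O5-H9 has made 7% of its change in bond order. On average the three forming and breaking bonds stand at 15% of their change in bond order, and the transition state is early. Along the path N9-H9 lags behind C4-N9, and along the path O5-H9 and N9-H9 change together. Along the path the bonds change in one stage.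

Which partner hands over electrons on the way to this point? Partner B has given up 0.19 e of charge at the transition state, and partner A has taken up 0.19 e of charge at the transition state. And the frontier orbitals? The gap from the HOMO of partner A to the LUMO of partner B at B3LYP-D3(BJ)/def2-SVP, 7.6 eV, is larger than the gap from the HOMO of partner B to the LUMO of partner A at B3LYP-D3(BJ)/def2-SVP, 3.9 eV.

What does it cost to bend each partner into shape? For the energies that come next, here the level is ωB97M-V/def2-TZVP//B3LYP-D3(BJ)/def2-SVP in the gas phase, energies are told in electronic energy and a barrier is measured from the separated molecules, save where something else is named. The bending bill starts with 10.8 kcal/mol of electronic energy to distort partner A into its transition-state shape at B3LYP-D3(BJ)/def2-SVP in the gas phase. The other bill is 3.8 kcal/mol of electronic energy to distort partner B into its transition-state shape at B3LYP-D3(BJ)/def2-SVP in the gas phase. Against those stands an electronic interaction energy of -30.9 kcal/mol between the two distorted partners at the transition state at B3LYP-D3(BJ)/def2-SVP in the gas phase.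

Where does the saddle point lie in energy? The calculation gives a -12.7 kcal/mol barrier in electronic energy above the separated molecules at ωB97M-V/def2-TZVP//B3LYP-D3(BJ)/def2-SVP in the gas phase. Beside it stands a 2.9 kcal/mol barrier in electronic energy above the complex of the two partners at ωB97M-V/def2-TZVP//B3LYP-D3(BJ)/def2-SVP in the gas phase. The minus sign means that the saddle point lies below the separated molecules, which first bind to a complex 15.6 kcal/mol below them.

Where does the step end? The calculation closes it with a reaction energy of -56.2 kcal/mol in electronic energy between the separate, relaxed molecules of the two sides at ωB97M-V/def2-TZVP//B3LYP-D3(BJ)/def2-SVP in the gas phase.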